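`C[C@:1]1([CH:8]=O)[CH:4]=[CH:3][CH:5]=[C:2]1C(=O)C(F)(F)F>>C[C:1]1=[C:2](C(=O)C(F)(F)F)[CH:5]=[CH:3][C@@H:4]1[CH:8]=O`

`C[C@@:1]1([CH:8]=O)[CH:4]=[CH:3][CH:5]=[C:2]1Cl>>C[C:1]1=[C:2](Cl)[CH:5]=[CH:3][C@H:4]1[CH:8]=O`

Taken from left to right as drawn, the one reaction is a [1,5]-sigmatropic shift of an acyl group around a cyclopentadiene ring and so is the other.

Same in both the trifluoroacetyl member and the chloro member: a five-membered carbon ring, and one set of bond changes, so I only need to write those down once. Left-hand side of each: C1 is the ring's saturated carbon, and it carries a methyl group and a formyl group attached through C8; the ring double bonds are C4-C3 and C5-C2. Right-hand side of each: the formyl group sits on C4, and C1 is a ring carbon with a double bond to C2. The new bond on the right is C8-C4, and C8-C1 is gone. In the ring, C1-C2 rises to a double bond, C3-C5 rises to a double bond, C4-C3 drops to a single bond and C5-C2 drops to a single bond. The one changed group is on C2: a trifluoroacetyl group in the trifluoroacetyl member, a chlorine atom in the chloro member. It stands on C2 on both sides. So it sits on an atom whose ring bonds change, next to C1, which holds C8 on the left. C4, which holds C8 on the right, is two ring bonds away by way of C1.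

One definition serves both members: right-hand side less left-hand side, taken between the reactant and the product, each at its lowest located minimum; lower means further towards the negative; at 1.0 kcal/mol or less apart, two reaction energies are too close to call; the same structures, those optimised in the gas phase, are used in both media; the four reaction energies are electronic energies, computed at B3LYP-D3(BJ)/def2-SVP.

The trifluoroacetyl member has a reaction energy of 1.5 kcal/mol in the gas phase, the chloro member one of -1.4 kcal/mol; the difference comes to 2.9 kcal/mol, and the lower value belongs to the chloro member.

The reaction energies in a conductor-like polarizable continuum model of toluene are 1.9 kcal/mol (the trifluoroacetyl member) and -1.6 kcal/mol (the chloro member); the chloro member's reaction energy is the lower of the two, by 3.5 kcal/mol.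

The chloro member's reaction energy less the trifluoroacetyl member's equals the energy of an exchange on paper, in which the chloro member's reaction runs forwards and the trifluoroacetyl member's backwards.

On going from the gas phase to the conductor-like model of toluene the reaction energy of the trifluoroacetyl member shifts by +0.4 kcal/mol, the one of the chloro member by -0.2 kcal/mol; the difference reads -2.9 kcal/mol in the gas phase and -3.5 kcal/mol in the conductor-like model of toluene and so changes by 0.6 kcal/mol.

The count for this class covers 126 pairs built from 121 reactions: signs aside, the median is 0.2 kcal/mol for a reaction energy's shift and 0.1 kcal/mol for a difference's change, and 0.3 kcal/mol bounds the change in eight pairs out of ten; 60 pairs can be ranked in the gas phase, and in the conductor-like model of toluene the ranking is unchanged in 56, reversed in none and lost, as too close, in 4; this pair was itself counted.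

In the case of one more pair from this class, carry the difference in the gas phase over unchanged; eight times out of ten the difference in the conductor-like model of toluene lies within 0.3 kcal/mol of that; of the 60 ranked pairs the ranking survives in 56; one reaction energy alone shifts by 0.2 kcal/mol in the median, at least double the 0.1 kcal/mol of a difference; the 0.3 kcal/mol reflects how the differences scatter, not how accurate the continuum model is.

This pair: a change of 0.6 kcal/mol in the difference, outside the 0.3 kcal/mol that covers eight pairs in ten; the chloro member stays the lower member, in the gas phase and in the conductor-like model of toluene.

How often such an estimate holds was counted on some computed cases of the class; for further cases it may hold less often.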